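We put the fluoro member on the board as drawn: `FC[C:3]#[CH:6].C[S:1][OH:7]>>C[S@:1](/[CH:6]=[CH:3]/CF)=[O:7]`. Reading the labels, we see the alkyne partner `[CH:6]#[C:3]CF` and the sulfur partner `C[S:1][OH:7]`, with S1 carrying a methyl group and O7, and O7 carrying H7. The terminal alkyne carbon C6 is bonded to sulfur in the product, while the inner alkyne carbon C3 carries the former H7 there. So two bonds form, C3-H7 and C6-S1, and one breaks, O7-H7. O7 stays on S1 throughout.

Beside C3 stands a methylene carbon, and that carbon holds the one thing we vary. In the fluoro member it bears a fluorine atom, and in the 2-fluorophenyl member, `[CH:6]#[C:3]Cc1ccccc1F`, it bears the 2-fluorophenyl group. The varied group therefore sits on no reacting atom, with the methylene carbon between it and C3. What does this swap do to the barrier? And how does it show at the reacting atoms?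

The setting, unless another is named: electronic energy, ωB97M-V/def2-TZVP//B3LYP-D3(BJ)/def2-SVP, the gas phase, with a barrier measured from the complex of the two partners. In the calculation, from the 2-fluorophenyl member to the fluoro member the barrier in electronic energy above the complex of the two partners at ωB97M-V/def2-TZVP//B3LYP-D3(BJ)/def2-SVP in the gas phase goes down by 7.5 kcal/mol, from 23.1 kcal/mol to 15.6 kcal/mol.

Now we look at the two saddle points. By bond order is meant the Wiberg bond order in the IAO basis, by charge the IAO charge, at B3LYP-D3(BJ)/def2-SVP. C3 is the reacting atom beside the methylene, and the bond forming there is C3-H7. How long is it in each member? C3-H7 at the transition state of the fluoro member, 1.57 Å, is longer than that bond at the transition state of the 2-fluorophenyl member, 1.47 Å. The same hydrogen is leaving oxygen, which brings us to O7-H7. O7-H7 at the transition state of the 2-fluorophenyl member, 1.15 Å, is longer than that bond at the transition state of the fluoro member, 1.09 Å. What charge sits on C3 itself? The charge on C3 at the transition state of the fluoro member, -0.20 e, is more negative than that at the transition state of the 2-fluorophenyl member, -0.17 e. And what about the sulfur end and the other reacting atoms? The two members are about the same in the C6-S1 distance, the charge on C6, the charge on S1, the charge on O7 and the charge on H7, all at the transition state.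

How do the bonds stand to one another within each member? C6-S1 is further along than C3-H7 at the transition state of the fluoro member, and C6-S1 is further along than O7-H7 at the transition state of the fluoro member. Looking at the hydrogen in transit, at the transition state of the fluoro member, O7-H7 and C3-H7 are about equally far along. Turning to the other member, O7-H7 and C3-H7 are about equally far along at the transition state of the 2-fluorophenyl member. Placed along the path, the transition state is early in both members.

Where does each step end? The reaction energy in electronic energy between the minima at the two ends of the path at ωB97M-V/def2-TZVP//B3LYP-D3(BJ)/def2-SVP in the gas phase for the 2-fluorophenyl member, -24.0 kcal/mol, is higher than that for the fluoro member, -29.6 kcal/mol.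

Does the C3-H7 distance at the transition state go along with the barrier here?

In this pair the lower barrier in electronic energy above the complex of the two partners at ωB97M-V/def2-TZVP//B3LYP-D3(BJ)/def2-SVP in the gas phase goes with the longer C3-H7 distance at the transition state.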